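In `CC(C)(C)[C:2](=[O:4])[N-:9][N+:1]#[C:6]c1ccccc1F>>CC(C)(C)[c:2]1[o:4][c:6](-c2ccccc2F)[n:1][n:9]1`, a tert-butyl group sits on the carbonyl carbon C2 and a phenyl ring with an ortho fluorine sits on C6, the carbon at the end of the triple bond to N1. N9, formally negative, joins C2 to the formally positive N1. As drawn, from left to right, this step is a ring closure of an N-acyl nitrile imine to a 1,3,4-oxadiazole. The product holds a five-membered ring of two carbons, two nitrogens and one oxygen.

The bond drawn as new is C6-O4, and no bond is drawn as broken. The rest is a shift of bond type: N9-C2 rises to a double bond, C2-O4 drops to a single bond, and the triple bond C6-N1 of the reactant appears as a double bond of the product. O4 and C6 stand at the two ends of the chain that closes, with C2, N9 and N1 between them. How close do O4 and C6 come at the saddle point, and how far has each bond change gone there? Does charge move on the two joining atoms on the way?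

Charges are IAO charges and bond orders are Wiberg bond orders in the IAO basis, at B3LYP-D3(BJ)/def2-SVP. For the carbon end, the calculation has C6 with a charge of 0.10 e at the reactant end of the path and C6 with a charge of 0.19 e at the transition state. The oxygen end shows O4 with a charge of -0.47 e at the reactant end of the path and O4 with a charge of -0.46 e at the transition state. The optimised saddle point has a single imaginary frequency of 192i cm-1 and a C6-O4 distance of 2.29 Å at the transition state. The closed ring has a C6-O4 distance of 1.37 Å at the product end of the path. C6-O4 stands at 17% of its change in bond order at the transition state, with a bond order of 0.22 for C6-O4. Along the chain, the same structure has a bond order of 1.22 for N9-C2, a bond order of 2.20 for C6-N1 and a bond order of 1.63 for C2-O4. The saddle point is early, and along the path the bonds change in one stage.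

How high is the climb to this point, and where does the step end? Unless something else is named, an energy here is a free energy (harmonic, 1 M) at ωB97M-V/def2-TZVP on geometries from B3LYP-D3(BJ)/def2-SVP in the gas phase and a barrier is counted from the minimum at the reactant end of the path. The ring closure has to pass a barrier that comes to 5.5 kcal/mol in free energy (harmonic, 1 M) above the minimum at the reactant end of the path at ωB97M-V/def2-TZVP//B3LYP-D3(BJ)/def2-SVP in the gas phase. Going from the gas phase to the SMD (solvation model based on density) continuum model of acetonitrile at B3LYP-D3(BJ)/def2-SVP, in electronic energy, raises the barrier, counted from the reactant at its lowest located minimum, by 1.5 kcal/mol. The step ends with a reaction energy that comes to -36.6 kcal/mol in free energy (harmonic, 1 M) between the minima at the two ends of the path at ωB97M-V/def2-TZVP//B3LYP-D3(BJ)/def2-SVP in the gas phase.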